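Start with the groups that sit on and next to the reacting atoms in `CC(=O)[N-:7][N+:1](C)=[CH2:8].Br[C:5]#[CH:2]>>CC(=O)[N:7]1[N:1](C)[CH2:8][C:5](Br)=[CH:2]1`. The step drawn here, read from left to right, is a 1,3-dipolar cycloaddition of an azomethine imine to an alkyne. The azomethine imine `[CH2:8]=[N+:1](C)[N-:7]C(C)=O` is a chain of three atoms: N7, N1 and C8. N7 bears the formal negative charge, and the carbonyl carbon of an acetyl group stands directly on it. N1, between N7 and C8, bears the formal positive charge and a methyl group, and it is double-bonded to C8, a methylene end with two hydrogens. The alkyne `[CH:2]#[C:5]Br` has a bromine atom on C5 and a hydrogen on C2. Two bonds form: C8-C5 joins the methylene end to the carbon that bears bromine, and N7-C2 joins the nitrogen that bears the acetyl group to the carbon that bears hydrogen. C8-N1 drops to a single bond. C5-C2, a triple bond in the alkyne, is a double bond in the product `CC(=O)[N:7]1[CH:2]=[C:5](Br)[CH2:8][N:1]1C`. That product is a five-membered ring with no formal charges. In it, C5 has bromine, C8 and C2 as neighbours, and C2 has hydrogen, N7 and C5.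

No structure was relaxed in a solvent model: each such model acts on the gas-phase geometries as they are; a barrier is counted from the separated molecules; the barriers told here are electronic energies, all at B3LYP-D3(BJ)/def2-SVP. For this step a barrier of 7.2 kcal/mol in the gas phase stands beside one of 8.5 kcal/mol in a conductor-like polarizable continuum model of toluene, a shift of +1.3 kcal/mol with the change of medium. Across the 187 steps counted in this class, a median shift of +1.7 kcal/mol is found, and a span of +1.0 kcal/mol to +3.0 kcal/mol for eight of ten; this step is one of the counted; it lies within that span. As for a further step of this class, add 1.7 kcal/mol to the value in the gas phase, and the result estimates that step's barrier in the conductor-like model of toluene; the margin on that is 1.3 kcal/mol (so far does the span reach from its median); the margin takes up the spread of the shift: how near a continuum model comes to a real solvent is another matter; with 1.3 kcal/mol of margin on 1.7 kcal/mol, eight cases of ten share the sign of the shift, while its size runs from +1.0 kcal/mol to +3.0 kcal/mol. This step's barrier by the rule is 7.2 kcal/mol plus 1.7 kcal/mol, which is 8.9 kcal/mol; the calculation in the conductor-like model of toluene gives 8.5 kcal/mol, a distance of 0.4 kcal/mol, inside the margin; had nothing been added, 1.3 kcal/mol would lie between the two.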